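What goes on at the saddle point of this step, `c1c(cccc1C#Cc1cnc(C(N[C@H]2C[C@@H](C2)[OH:7])=O)cc1)F.C1CCN(C1)c1cc[n+:2]([C:4](=O)C(C)C)cc1.O=C([O-:3])C(C)C>>c1c(F)cccc1C#Cc1cnc(C(N[C@H]2C[C@H]([O:7][C:4](=O)C(C)C)C2)=O)cc1.CC(C(=O)[OH:3])C.c1(cc[n:2]cc1)N1CCCC1`, and how high is its barrier?

Let us begin with a forecaster who saw only the structures. The forecaster thought that O7 would attack C4 and that O3 would take up H7. As drawn, the step is an acyl transfer from an acyl pyridinium ion to an alcohol, with a carboxylate taking the proton.

Look at the drawing with that in mind. The substrate bears its hydroxyl group on a cyclobutane ring. The isobutyryl pyrrolidinopyridinium joins C4 to the ring nitrogen N2, which carries the positive charge, and the pyrrolidine ring stands para to N2. The negative charge of the isobutyrate sits on its oxygens. Across the arrow, O7-C4 and H7-O3 form, and C4-N2 and O7-H7 break.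

Now the forecaster's reasoning on the height of the barrier. The forecaster pictured the cation and the carboxylate as a tightly bound ion pair. It assumed that the hydroxyl group would be attached to the carboxylate by a weak contact. The forecaster argued that the carboxylate would stay near the carbonyl during the attack, so that much of the ion-pair attraction could be retained. The forecaster reasoned that the acyl pyridinium would be a very strong electrophile. The forecaster thought that the amino group on the ring would reduce its reactivity. The forecaster concluded that a real barrier should remain.

On the geometry, the forecaster reasoned that a free alkoxide would be much more basic than a carboxylate, so that the proton should move in concert with carbon-oxygen bond formation. H7 should lie past the midpoint and should be substantially bonded to O3. The forecaster pictured O7-C4 as well formed but long, with the nitrogen still attached.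

Now for the calculation. The source of the energies and coordinates is OrbMol v2, which is a neural network potential. The potential aims to copy ωB97M-V in def2-TZVPD. Every electronic energy carries a correction from a small network taught on similar steps at the potential's target DFT level. Energies are gas-phase electronic energy, measured from the reactant-side minimum; at the reactant end the molecules form one complex.

Across the whole step the computation gives a -20.2 kcal/mol reaction energy from start to end of the path, the products lying together as one complex. The step itself carries a 7.1 kcal/mol barrier. The blind guess of 12.0 kcal/mol for the barrier turned out 4.9 kcal/mol too high. Only one starting arrangement and conformer of the partners was followed.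

Take the breaking bonds next. The bond to the pyridine nitrogen shows C4-N2 at 1.46 Å at the path's reactant end and a C4-N2 distance of 1.53 Å at the saddle. The hydroxyl bond of the substrate shows O7-H7 of length 1.00 Å at the reactant end and an O7-H7 distance of 1.18 Å at the saddle.

A second measure helps here: the bond orders are Wiberg values, taken from GFN2-xTB. The breaking bonds carry a bond order of 0.82 for C4-N2 at the saddle and a bond order of 0.43 for O7-H7. The forming bonds carry a bond order of 0.37 for O7-C4 and a bond order of 0.40 for H7-O3.

Last come the lengths of those forming bonds. The new carbon-oxygen bond shows O7-C4 measuring 1.36 Å at the path's end and an O7-C4 distance of 1.88 Å in the transition structure. The forecast of 1.75 Å for O7-C4 turned out 0.13 Å too short. The bond that the carboxylate oxygen makes to the proton shows an H7-O3 separation of 0.98 Å in the path's last minimum and an H7-O3 distance of 1.23 Å at the saddle point. The guess of 1.18 Å for H7-O3 ended up 0.05 Å too short. Electronic energies hold no zero-point energy, while a hydrogen moves in this step. At the end of this path the pyridine has left the carbon; a shallow tetrahedral adduct on the way is not ruled out at the reference level.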